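I begin with the drawing. `C/C=C(\C)C(=O)C[C@H]1C2=COC(/C=C/[C@H](C)[C@@H](C)[OH:4])=CC2=C(Cl)C(=O)[C@@]1(C)O.CN(C)c1cc[n+:8]([C:7](C)=O)cc1.CC(C)[C:6](=O)[O-:3]>>C/C=C(\C)C(=O)C[C@H]1C2=COC(/C=C/[C@H](C)[C@@H](C)[O:4][C:7](C)=O)=CC2=C(Cl)C(=O)[C@@]1(C)O.CC(C)[C:6](=O)[OH:3].CN(C)c1cc[n:8]cc1`. In the substrate O4 is a hydroxyl oxygen carrying H4. Its carbon bears a methyl group. C7 is an acetyl carbon: it holds a methyl group and a doubly bonded oxygen, and its remaining bond goes to N8. N8 is the ring nitrogen of the acetyl dimethylaminopyridinium. It carries the formal positive charge, and the dimethylamino group stands opposite it in the ring. O3 sits on C6 of the isobutyrate and carries the formal negative charge. C6 also bears an isopropyl group. As drawn, the step is an acyl transfer from an acyl pyridinium ion to an alcohol, with a carboxylate taking the proton.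

I write down the changes. O4-C7 forms and H4-O3 forms. C7-N8 breaks and O4-H4 breaks. Now my questions. Where does H4 sit at the transition state? How close has O4 come to C7, and how much has C7-N8 stretched? What bonding remains in each of these contacts?

I take the proton. The reactant side has O4-H4 of length 0.98 Å at the reactant end. At the saddle point I find an O4-H4 length of 1.24 Å in the transition state and an H4-O3 distance of 1.18 Å in the transition structure. Now the heavy atoms. The reactant side has C7-N8 of length 1.47 Å at the reactant end of the path. The saddle point has a C7-N8 distance of 1.53 Å in the transition structure and an O4-C7 distance of 1.97 Å at the transition state.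

Lengths are one measure, and I want a second. A note on it: Wiberg bond orders come from GFN2-xTB. For the forming bonds I read an O4-C7 bond order of 0.32 at the saddle and an H4-O3 bond order of 0.47. For the breaking bonds I read a C7-N8 bond order of 0.82 and an O4-H4 bond order of 0.35. The carboxylate has its own number, with a C6-O3 bond order of 1.31.

That settles the geometry, so I turn to energy. I fix my terms: gas-phase electronic energy is meant, counted from the minimum at the start of the path; in that minimum the molecules form one complex. The neural network potential OrbMol v2 produced both geometries and energies. The potential stands in for ωB97M-V with def2-TZVPD. Electronic energies were corrected by a small network taught on similar steps at the potential's target DFT level. How high is the barrier? The computation finds a 9.0 kcal/mol barrier. Where does the step finish? I write down a -18.4 kcal/mol reaction energy, from start to end of the path, the products staying together as one complex. The barrier starts from a single conformer and arrangement of the partners, and a lower one is not ruled out. Zero-point energy is missing from the electronic energies, and a hydrogen moves in this step. The path ends with the pyridine off the carbon, and a shallow adduct in between cannot be ruled out at the reference level.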